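In `C[C:8](=[O:6])[N:7](c1ccc(Br)cc1)[SiH3:1]>>C/[C:8]([O:6][SiH3:1])=[N:7]\c1ccc(Br)cc1`, the bond Si1-O6 has to be made and the bond Si1-N7 has to be broken. As drawn, from left to right, this step is a 1,3-shift of a silyl group from nitrogen to oxygen. The reactant `C[C:8](=[O:6])[N:7]([SiH3:1])c1ccc(Br)cc1` is a tertiary amide. N7 carries three groups: the carbonyl carbon C8, a six-membered aromatic ring and the silyl group. That ring bears one bromine atom, para to N7. C8 carries a methyl group, a double bond to O6 and a single bond to N7. O6 is bonded to C8 alone and has no other neighbour as drawn. Si1 carries three hydrogen atoms, and N7 is its fourth neighbour. N7 and O6 are both neighbours of C8, so the chain N7, C8, O6 links the atom that holds silicon in the reactant to the atom that holds it in the product. The methyl group stays on C8, the bromophenyl group stays on N7, and the three hydrogen atoms stay on Si1. No atom carries a formal charge on either side as drawn. Two further bonds change at C8: N7-C8 rises to a double bond, and C8-O6 drops to a single bond. The product `C/[C:8](=[N:7]\c1ccc(Br)cc1)[O:6][SiH3:1]` is a silyl imidate, and what is new in it is the Si1-O6 bond and the double bond between N7 and C8. O6 now bears C8 and Si1, N7 now bears C8 and the bromophenyl group, and Si1 again has four neighbours. The double bond is drawn with the methyl group and the bromophenyl group cis to each other. Counted from the reactant at its lowest located minimum; in this class one molecule passes through the saddle point; all at B3LYP-D3(BJ)/def2-SVP in the gas phase, the geometries and harmonic frequencies too. The energy that vibrations keep at absolute zero, the zero-point energy, differs between starting point and saddle point: that difference is added. This reaction's barrier: 12.2 kcal/mol in electronic energy, 12.2 kcal/mol with zero-point energy; the correction is 0.0 kcal/mol. 104 reactions of the class are counted: their median correction is -0.5 kcal/mol, and four of five run from -0.8 kcal/mol to -0.3 kcal/mol. Among these reactions a correction of -0.5 kcal/mol brought the electronic barrier to the one with zero-point energy, within a margin of 0.3 kcal/mol, in at least four cases in five. Here: 11.7 kcal/mol with the median correction, 12.2 kcal/mol by the calculation: 0.5 kcal/mol apart, outside the margin.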